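What could the forecaster see, and what not? It saw the drawn structures, the bonds that change, and the question put to it; it saw no energy, no length and no bond order. The reactant is `C=[CH:2][NH:6][CH2:9][NH:8]C=O`, and the products are `[NH:6]=[CH2:9]` and `C=[CH:2][NH:8]C=O`. N8 carries the formyl group and is joined to C9. N6 is joined to C9 on one side and to C2 of the vinyl group on the other. N8-C2 forms, N6-C2 breaks, C9-N8 breaks, and C9-N6 rises to a double bond. The four reacting atoms N8, C9, N6 and C2 close a ring of four atoms at the transition state.

What did the forecaster make of that? The forecaster reasoned that a carbon group handed from one nitrogen to the other across such a tight ring would be costly in the gas phase. It reasoned that the lone pairs and the pi system could not line up for a smooth passage, so that bond breaking would have to come before the bond making that pays for it. The forecaster thought that the formyl group would draw the lone pair of N8 toward the carbonyl, and that N8 should therefore attack C2 weakly. It reasoned that the atom best placed to support a positive charge at C2 would be N6, the very atom that was expected to leave. The forecaster pictured the two bonds at C2 as equally stretched at the saddle point. The forecaster concluded that the transition state should be central, since breaking and making were thought to be in balance there.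

What has to be known to begin with? The geometry of the saddle point at C2. The optimised structure has N8-C2 at 1.55 Å at the transition state, against N8-C2 at 1.40 Å at the product end of the path. For this new bond, the blind forecast of 1.95 Å for N8-C2 at the transition state is 0.40 Å longer than the calculated value. And the bond that C2 gives up? The same structure shows N6-C2 at 1.73 Å, where the starting value is N6-C2 at 1.39 Å at the reactant end of the path. The blind forecast of 1.95 Å for N6-C2 at the transition state is 0.22 Å longer than the calculated value. The third bond of the ring is found with C9-N8 at 1.67 Å.

How far has each bond come? A convention is needed here: the bond orders are of Wiberg's kind, in the IAO basis and the charges are IAO charges, at B3LYP-D3(BJ)/def2-SVP. By that count N8-C2 stands at 74% of its change in bond order at the transition state, and N6-C2 stands at 45% of its change in bond order. For the link to the methylene carbon, C9-N8 stands at 28% of its change in bond order. Bond making thus runs ahead of bond breaking rather than in balance with it, and the forecaster's guess that breaking would come first does not hold. Across the ring, on average the three forming and breaking bonds stand at 49% of their change in bond order. On where the saddle point lies, the blind forecast that the transition state would be central holds: this is a central transition state.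

How high is the climb? One statement of terms comes in front: what follows is electronic energy at ωB97M-V/def2-TZVP on geometries from B3LYP-D3(BJ)/def2-SVP in the gas phase wherever nothing else is named, with each barrier counted from the minimum at the reactant end of the path. Between the two ends, the calculation finds a reaction energy in electronic energy between the minima at the two ends of the path at ωB97M-V/def2-TZVP//B3LYP-D3(BJ)/def2-SVP in the gas phase that comes to 13.5 kcal/mol. The saddle point itself stands at a barrier in electronic energy above the minimum at the reactant end of the path at ωB97M-V/def2-TZVP//B3LYP-D3(BJ)/def2-SVP in the gas phase that comes to 92.6 kcal/mol. As to that height, the blind forecast of 57.0 kcal/mol for the barrier in electronic energy above the minimum at the reactant end of the path at ωB97M-V/def2-TZVP//B3LYP-D3(BJ)/def2-SVP in the gas phase lies 35.6 kcal/mol under the calculated value.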